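`N[CH-:2][NH+:4]=[CH2:1].C[CH3:7]`

The question is what barrier the calculation gives for the step below at each of two levels of theory, where that step stands among the steps of its class, and what to allow for on a next step of the class. An amino group sits on C2, which also bears one hydrogen and a formal negative charge, in `N[CH-:2][NH+:4]=[CH2:1]`. Its neighbour N4 bears one hydrogen and a formal positive charge and is double-bonded to the methylene end C1. The partner `C[CH3:7]` is ethane, with a methyl group on C7 and H7 among the hydrogens of C7. The reaction as drawn is `N[CH-:2][NH+:4]=[CH2:1].C[CH3:7]>>C[CH2:7][CH:2](N)[NH:4][CH3:1]`. In this step, as in every member of its class, a carbon-carbon bond forms, a carbon-hydrogen bond forms, a carbon-hydrogen bond breaks and a carbon-nitrogen double bond becomes a single bond; the members are steps that start from two molecules, all from a public data set and recomputed here. In the steps of one class the same bonds change and the same ones share an atom; the members have at most 10 non-hydrogen atoms. The C7-H7 bond breaks. The new bond C2-C7 forms, and the new bond C1-H7 forms, which places H7 on C1. C1-N4 drops to a single bond. At the saddle point the reacting atoms form a ring of five atoms, running C2, N4, C1, H7, C7. In the product `C[CH2:7][CH:2](N)[NH:4][CH3:1]`, C2 bears a new ethyl group through C7, C1 is a methyl group on N4, and no atom carries a formal charge. Geometries from B3LYP-D3(BJ)/def2-SVP; on them electronic energies in the gas phase, barriers from the separated molecules. At M06-2X/def2-TZVP this step's barrier is 32.7 kcal/mol, at ωB97M-V/def2-TZVP 31.4 kcal/mol: a move by -1.3 kcal/mol. Of its class 78 steps are computed alike: for them that move has a median of -1.2 kcal/mol, and eight of ten lie between -1.8 kcal/mol and -0.5 kcal/mol: this step lies inside that span. What carries over to a next step computed alike is the barrier at M06-2X/def2-TZVP plus the class's median, with an allowance of 0.7 kcal/mol, as an estimate of the barrier at ωB97M-V/def2-TZVP: it held in eight of ten or more of these steps. This step's own barriers, 32.7 kcal/mol at M06-2X/def2-TZVP and 31.4 kcal/mol at ωB97M-V/def2-TZVP, differ by 1.3 kcal/mol; the class's median added gives a sum of 31.5 kcal/mol, 0.1 kcal/mol away: within the allowance. This step is itself among the 78 steps counted.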